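`FC(F)[C:6]#[N+:3][S-:5].C[C:1](C)=[N:2]C(F)(F)F`

Student: Which bonds have to change when this nitrile sulfide meets this imine?

Tutor: Two bonds have to be made, C6-C1 and S5-N2, and the drawing shows none that breaks. Here is the reaction as drawn: `FC(F)[C:6]#[N+:3][S-:5].C[C:1](C)=[N:2]C(F)(F)F>>C[C:1]1(C)[C:6](C(F)F)=[N:3][S:5][N:2]1C(F)(F)F`

Take the left side atom by atom. In the nitrile sulfide, C6 carries the difluoromethyl group and is triply bonded to N3, which bears the formal plus charge. N3 is joined to S5, which bears the formal minus charge. In the imine, C1 carries two methyl groups and is doubly bonded to N2, and N2 carries the trifluoromethyl group. The chain of C6, N3 and S5 has two ends, and the pair C1 and N2 has two ends, so C6 goes to C1 and S5 goes to N2.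

The product is a five-membered ring. Inside that ring, C1-N2 drops to a single bond. C6-N3 is drawn double on the right, where the left side has it triple, and S5 is bonded to both N3 and N2. The formal charges are gone from the drawing.

As drawn, from left to right, this step is a 1,3-dipolar cycloaddition of a nitrile sulfide to an imine. This way round is computed here as a rival to the other one; whether partners of these two kinds take it in an experiment is not said here.

For the walk along the path, energies are given in electronic energy at B3LYP-D3(BJ)/def2-SVP in the gas phase, unless something else is named, and a barrier is counted from the complex of the two partners. Likewise, bond orders are Wiberg bond orders in the IAO basis and charges are IAO charges. The path runs in one stage.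

Start with the pairs C6 and C1, S5 and N2, the atoms that have to end up bonded. 24% into the stretch of the path in which the bonds change, the electronic energy at B3LYP-D3(BJ)/def2-SVP in the gas phase stands at 12.9 kcal/mol above the complex of the two partners; C6-C1 is 2.28 Å long (bond order 0.20), S5-N2 is 2.65 Å long (0.14).

Where does the transition state lie? The transition state comes at 36% of the stretch of the path in which the bonds change. How high does the path stand at that point? The calculation finds a barrier of 14.4 kcal/mol in electronic energy above the complex of the two partners at B3LYP-D3(BJ)/def2-SVP in the gas phase. Beside it stands a barrier of 16.8 kcal/mol in electronic energy above the complex of the two partners at ωB97M-V/def2-TZVP//B3LYP-D3(BJ)/def2-SVP in the gas phase. How far have the forming bonds come at that point? The two forming bonds have made 33% of their change in bond order at the transition state, on average: by that measure (under 40% early, over 60% late) it is early; where it lies on the way, in per cent of the stretch, is another measure.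

Now look again at C6-C1 and S5-N2, the two new bonds of the ring. 76% into the stretch of the path in which the bonds change, the electronic energy at B3LYP-D3(BJ)/def2-SVP in the gas phase stands at 4.9 kcal/mol below the complex of the two partners; C6-C1 is 1.59 Å long (bond order 0.90), S5-N2 is 2.25 Å long (0.69). At 76% of that stretch the path is not yet at its end: the energy there lies 21.0 kcal/mol above the minimum at the product end of the path. The step has a -25.9 kcal/mol reaction energy in electronic energy between the minima at the two ends of the path at B3LYP-D3(BJ)/def2-SVP in the gas phase. On the same geometries the more reliable ωB97M-V/def2-TZVP gives this step a reaction energy of -37.9 kcal/mol.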